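`c1ccc([N+:1](=[CH2:9])[O-:8])cc1.C[C:4]#[C:5]C(F)F`

The bonds to be made are C9-C4 and O8-C5, in the reaction `c1ccc([N+:1](=[CH2:9])[O-:8])cc1.C[C:4]#[C:5]C(F)F>>C[C:4]1=[C:5](C(F)F)[O:8][N:1](c2ccccc2)[CH2:9]1`. On the left stand two molecules. One of them has N1 carrying a phenyl ring, the oxygen O8 and the methylene carbon C9, with a double bond from N1 to C9; N1 bears the formal positive charge and O8 the formal negative one. The other has C4 and C5 joined by a triple bond, with a methyl group on C4 and a difluoromethyl group on C5. No drawn bond breaks outright. C9-N1 drops to a single bond, and C4-C5 goes from triple on the left to double on the right. On the right stands one molecule with a ring of five atoms, C4, C5, O8, N1 and C9, in which the methyl-bearing C4 is bonded to C9 and the difluoromethyl-bearing C5 to O8. N1 keeps its phenyl ring, and no formal charge remains on N1 or O8.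

As drawn, from left to right, this step is a 1,3-dipolar cycloaddition of a nitrone to an alkyne.

Two things remain open: how high the climb is, and where on the path the transition state lies. Energies and bond orders come next, and they need their terms. Here the level is B3LYP-D3(BJ)/def2-SVP in the gas phase, energies are told in electronic energy and a barrier is measured from the complex of the two partners, save where something else is named. For the bonds, by bond order is meant the Wiberg bond order in the IAO basis.

How far apart do C9 and C4, and O8 and C5, stand at a point on the climb? Once 25% of the stretch of the path in which the bonds change lies behind, the electronic energy at B3LYP-D3(BJ)/def2-SVP in the gas phase has come to 9.9 kcal/mol above the complex of the two partners; C9-C4 measures 2.44 Å (bond order 0.15), O8-C5 measures 2.30 Å (0.14).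

How high is the top of the climb? The calculation finds a barrier of 12.3 kcal/mol at B3LYP-D3(BJ)/def2-SVP in the gas phase, in electronic energy, above the complex of the two partners. Beside it stands a barrier of 15.3 kcal/mol at ωB97M-V/def2-TZVP//B3LYP-D3(BJ)/def2-SVP in the gas phase, in electronic energy, above the complex of the two partners.

Where on the path does the transition state lie? 42% of the stretch of the path in which the bonds change lies before the transition state.

How does the judgement by bond orders place it? Early or late is judged here by the bond orders: on average the two forming bonds have come 30% of their way at the transition state (early under 40%, late over 60%), which makes it early; the place on the way, in per cent of the stretch, is a second measure. The path runs in one stage.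

The atoms C9, C4, O8 and C5 come up again at a point beyond the transition state. What do C9-C4 and O8-C5 measure there? Once 74% of the stretch of the path in which the bonds change lies behind, the electronic energy at B3LYP-D3(BJ)/def2-SVP in the gas phase has come to 5.6 kcal/mol below the complex of the two partners; C9-C4 measures 1.74 Å (bond order 0.82), O8-C5 measures 1.81 Å (0.68). The path goes on beyond the point at 74% of that stretch: the energy there is still 39.0 kcal/mol above the minimum at the product end of the path. In the calculation the step has a reaction energy of -44.6 kcal/mol at B3LYP-D3(BJ)/def2-SVP in the gas phase, in electronic energy, between the minima at the two ends of the path.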